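`O=[CH:7]/[CH:2]=[CH:1]\[NH2:5]`

Four atoms make the ring at the saddle point: N5, C1, C2, C7. I start there and read the rest off the drawing.

The reactant is `O=[CH:7]/[CH:2]=[CH:1]\[NH2:5]`. N5 sits on C1. C1 is double-bonded to C2. C2 carries the formyl carbon C7. The products are `[CH:2]#[CH:1]` and `O=[CH:7][NH2:5]`. So the amino nitrogen has to change partners.

I go round bond by bond. N5-C7 forms. N5-C1 breaks. C7-C2 breaks. What remains of the chain is the pair C1 and C2, drawn with a triple bond in the product. The oxygen stays on C7 throughout. Each hydrogen keeps its atom. That is the whole step: one molecule in, two molecules out.

Now the questions. How high is the saddle point above the reactant? How does the answer depend on the level that is asked? Where does the product side lie?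

I need a convention before any energy: barriers are counted from the minimum at the reactant end of the path; unless something else is named they are given in electronic energy, in the gas phase, at B3LYP-D3(BJ)/def2-SVP. All structures come from that level; every other level only evaluates energies on them.

I begin with the geometry's own level, where the calculation finds a barrier in electronic energy above the minimum at the reactant end of the path at B3LYP-D3(BJ)/def2-SVP in the gas phase that comes to 93.9 kcal/mol. For the product side I note a reaction energy of 40.2 kcal/mol in electronic energy between the minima at the two ends of the path at B3LYP-D3(BJ)/def2-SVP in the gas phase.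

Next I take away the dispersion term and keep the basis set. That yields a barrier in electronic energy above the minimum at the reactant end of the path at B3LYP/def2-SVP//B3LYP-D3(BJ)/def2-SVP in the gas phase that comes to 94.0 kcal/mol. As for the shift, set against B3LYP-D3(BJ)/def2-SVP, B3LYP/def2-SVP//B3LYP-D3(BJ)/def2-SVP moves the barrier, counted from the minimum at the reactant end of the path, by 0.1 kcal/mol, which counts as about the same, both in electronic energy in the gas phase. The two ends of the path are separated here by a reaction energy of 38.1 kcal/mol in electronic energy between the minima at the two ends of the path at B3LYP/def2-SVP//B3LYP-D3(BJ)/def2-SVP in the gas phase.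

Then the triple-zeta levels, one at a time. I write down a barrier in electronic energy above the minimum at the reactant end of the path at M06-2X/def2-TZVP//B3LYP-D3(BJ)/def2-SVP in the gas phase that comes to 89.9 kcal/mol. Set against B3LYP-D3(BJ)/def2-SVP, M06-2X/def2-TZVP//B3LYP-D3(BJ)/def2-SVP lowers the barrier, counted from the minimum at the reactant end of the path, by 4.0 kcal/mol, both in electronic energy in the gas phase. Alongside stands a reaction energy of 34.0 kcal/mol in electronic energy between the minima at the two ends of the path at M06-2X/def2-TZVP//B3LYP-D3(BJ)/def2-SVP in the gas phase.

One level is left. Its single points return a barrier in electronic energy above the minimum at the reactant end of the path at ωB97M-V/def2-TZVP//B3LYP-D3(BJ)/def2-SVP in the gas phase that comes to 88.7 kcal/mol. For the products it has a reaction energy of 34.4 kcal/mol in electronic energy between the minima at the two ends of the path at ωB97M-V/def2-TZVP//B3LYP-D3(BJ)/def2-SVP in the gas phase. Set against B3LYP-D3(BJ)/def2-SVP, ωB97M-V/def2-TZVP//B3LYP-D3(BJ)/def2-SVP lowers the barrier, counted from the minimum at the reactant end of the path, by 5.2 kcal/mol, both in electronic energy in the gas phase.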